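Both paths set out from one pair of molecules, the aryl azide `Clc1ccccc1[N:6]=[N+:2]=[N-:5]` and the terminal alkyne `c1coc([C:3]#[CH:7])c1`. In the azide, N6 carries the chlorophenyl ring, N2 stands in the middle of the chain with a positive formal charge, and N5 closes the chain with a negative formal charge. In the alkyne, C3 carries the furan ring and C7 carries a hydrogen. The two ends of the azide are therefore distinct, and so are the two carbons of the triple bond. Each product holds a five-membered ring of three nitrogen atoms and two carbon atoms, and in each case two new bonds must form between the azide ends and the alkyne carbons.

The fork lies in the pairing of these four atoms. One path, `Clc1ccccc1[N:6]=[N+:2]=[N-:5].c1coc([C:3]#[CH:7])c1>>Clc1ccccc1-[n:6]1[n:2][n:5][c:3](-c2ccco2)[cH:7]1`, forms N6-C7 and N5-C3; it is named the substituted carbon at terminal nitrogen path. The other, `Clc1ccccc1[N:6]=[N+:2]=[N-:5].c1coc([C:3]#[CH:7])c1>>Clc1ccccc1-[n:6]1[n:2][n:5][cH:7][c:3]1-c1ccco1`, forms N6-C3 and N5-C7; it is named the substituted carbon at substituted nitrogen path. The drawn products show what the pairing decides. In `Clc1ccccc1-[n:6]1[cH:7][c:3](-c2ccco2)[n:5][n:2]1` the hydrogen-bearing C7 stands beside N6, whereas in `Clc1ccccc1-[n:6]1[n:2][n:5][cH:7][c:3]1-c1ccco1` the furan-bearing C3 stands there.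

Several matters are open at this stage. How far have the new bonds of each path come at its transition state? Are the two bonds of a pair equally far along? What barrier does each path show? Do the two products differ in energy? And how does charge lie on the reacting atoms at the saddle point?

The new bonds offer the natural place to begin, and the charges are IAO charges and the bond orders are of Wiberg's kind, in the IAO basis, at B3LYP-D3(BJ)/def2-SVP. In the calculation, N6-C7 stands at 23% of its change in bond order at the transition state of the substituted carbon at terminal nitrogen path, and N5-C3 stands at 22% of its change in bond order. For the other pairing, N6-C3 stands at 18% of its change in bond order at the transition state of the substituted carbon at substituted nitrogen path, and N5-C7 stands at 27% of its change in bond order.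

The discussion now turns to energies. The setting, unless another is named: electronic energy, ωB97M-V/def2-TZVP//B3LYP-D3(BJ)/def2-SVP, the gas phase, with a barrier measured from the separated molecules. How high does each path go? As computed, the barrier in electronic energy above the separated molecules at ωB97M-V/def2-TZVP//B3LYP-D3(BJ)/def2-SVP in the gas phase on the substituted carbon at substituted nitrogen path, 16.8 kcal/mol, and that on the substituted carbon at terminal nitrogen path, 16.8 kcal/mol, are about the same. Stated as a gap, the barrier in electronic energy above the separated molecules at ωB97M-V/def2-TZVP//B3LYP-D3(BJ)/def2-SVP in the gas phase of the substituted carbon at terminal nitrogen path and that of the substituted carbon at substituted nitrogen path lie 0.0 kcal/mol apart, which counts as about the same. On the verdict between the two, the substituted carbon at substituted nitrogen path and the substituted carbon at terminal nitrogen path lie too close to name a winner. The two products come next: the reaction energy in electronic energy between the separate, relaxed molecules of the two sides at ωB97M-V/def2-TZVP//B3LYP-D3(BJ)/def2-SVP in the gas phase on the substituted carbon at substituted nitrogen path, -74.4 kcal/mol, and that on the substituted carbon at terminal nitrogen path, -75.1 kcal/mol, are about the same.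

The remaining questions concern the transition states themselves. Where do the saddle points stand on the way from the reactants to the products? Here the transition state is early in both paths. Does one new bond of the path to `Clc1ccccc1-[n:6]1[cH:7][c:3](-c2ccco2)[n:5][n:2]1` stand ahead of its partner? The optimised structure answers this directly: at the transition state of the substituted carbon at terminal nitrogen path, N6-C7 and N5-C3 are about equally far along.

The charges come last. The azide ends are taken up first, and for them the two paths are about the same in the charge on N6 and the charge on N5, all at the transition state. The alkyne carbons exchange their nitrogen partners from one path to the other, and their charges can be set side by side. The calculation places -0.06 e on C3 at the transition state of the substituted carbon at terminal nitrogen path and -0.18 e on C7. Beside these stand -0.02 e on C3 at the transition state of the substituted carbon at substituted nitrogen path and -0.18 e on C7.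

The barriers can then be read at the level of the optimised geometries, where the barrier in electronic energy above the separated molecules at B3LYP-D3(BJ)/def2-SVP in the gas phase on the substituted carbon at substituted nitrogen path, 11.2 kcal/mol, and that on the substituted carbon at terminal nitrogen path, 12.0 kcal/mol, are about the same.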